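The question is which bonds change in `COC[C:1]#[N+:9][S-:4].CS[CH:8]=[CH2:3]>>COC[C:1]1=[N:9][S:4][C@H:8](SC)[CH2:3]1` and how high the barrier of this step is.

C1-C3 and S4-C8 are the two bonds that have to be made. No bond has to break outright; what changes besides are two bond orders: the triple bond C1-N9 becomes a double bond, and the double bond C3-C8 drops to a single bond.

The structures show where these changes come from. In `COC[C:1]#[N+:9][S-:4]` a methoxymethyl group stands on C1, C1 is triply bonded to N9, and N9 is singly bonded to S4. N9 carries the formal positive charge and S4 the formal negative charge, so C1, N9 and S4 make up a three-atom chain with C1 and S4 as its ends. In `[CH2:3]=[CH:8]SC` the double bond has two different ends: C3 is a methylene end, and C8 carries one hydrogen and a methylthio group.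

The reaction as drawn joins the two ends of the chain to the two ends of the double bond: C1 goes to C3, and S4 goes to C8. The step is therefore a ring-forming addition of a three-atom chain across a two-atom double bond. In `COC[C:1]1=[N:9][S:4][C@H:8](SC)[CH2:3]1` the ring has five atoms: C1, N9, S4, C8 and C3. C8 is now bonded to two sulfur atoms, S4 and the sulfur of the methylthio group, and it is drawn with a defined configuration. C3 is a methylene group between C1 and C8. The methoxymethyl group still stands on C1, and the formal charges of the chain are gone from the drawn product.

What remains is the height of the barrier for this one step.

No structure was relaxed in a solvent: each number there rests on single points at the gas-phase geometries and is set against the gas phase; energies are electronic, at B3LYP-D3(BJ)/def2-SVP, the barrier counted from the complex of the two partners; 0.5 kcal/mol or less counts as about the same.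

The calculation gives this step a barrier of 7.6 kcal/mol in the gas phase.

The conductor-like model raises the barrier by 0.6 kcal/mol in acetonitrile and raises it by 0.3 kcal/mol in toluene: the second counts as about the same as in the gas phase.

SMD raises the barrier by 1.0 kcal/mol in acetonitrile and raises it by 0.7 kcal/mol in toluene.

Which of the two continuum models is used, the conductor-like one or SMD, moves the barrier by no more than 0.5 kcal/mol for either solvent.

By charge is meant the IAO charge.

C1, N9 and S4 are the carbon, nitrogen and sulfur of the three-atom chain, and C3 and C8 are the two carbons of the double bond; at these atoms C1-C3 and S4-C8 form, C1-N9 becomes a double bond and C3-C8 drops to a single bond.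

Signs aside, the labelled atoms bear about as much charge at the transition state as at the reactant end of the path.

Of every 100 steps computed alike whose labelled atoms bear about as much charge, signs aside, at the transition state, acetonitrile in the conductor-like model lowers the barrier in 47, leaves it about the same in 35 and raises it in 18: this step is one of the 18 with the higher barrier; in SMD acetonitrile raises this step's barrier.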